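The bonds to be made in `C[c:4]1[cH:1][cH:8]c(=O)o[cH:5]1.COB(OC)[C:3]#[CH:2]>>COB(OC)[C:3]1=[CH:2][C@H:8]2C(=O)O[C@@H:5]1[C:4](C)=[CH:1]2` are C8-C2 and C5-C3, and no bond is drawn as breaking. As drawn, from left to right, this step is a Diels-Alder reaction of a 2-pyrone with an alkyne.

In `C[c:4]1[cH:1][cH:8]c(=O)o[cH:5]1` the ring places C8 next to the carbonyl carbon and C5 next to the ring oxygen, while C4, between C5 and C1, carries the methyl group. The partner `[CH:2]#[C:3]B(OC)OC` offers C2, which bears a hydrogen, and C3, which bears the boron with its two methoxy groups. C2 binds to C8 and C3 binds to C5, so the two alkyne carbons come to bridge these ring positions. The other bonds of the ring change with them: C8-C1 and C4-C5 drop to a single bond, and C1-C4 rises to a double bond. C2-C3 drops from a triple to a double bond. The carbonyl group and the ring oxygen remain as an ester bridge in the bicyclic product `COB(OC)C1=C[C@@H]2C=C(C)[C@H]1OC2=O`.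

How high is the saddle point on the way to these two new bonds? How far does that number differ from one level to another, and how far do the reaction energies differ?

The saddle point and the minima on both sides were optimised at B3LYP-D3(BJ)/def2-SVP, and every other level here is a single point on those geometries. The level is B3LYP-D3(BJ)/def2-SVP in the gas phase and the energies are given in electronic energy, unless something else is named; a barrier is counted from the separated molecules.

Each shift is counted from the geometry's own level. To begin, going from B3LYP-D3(BJ)/def2-SVP to B3LYP/6-31G(d)//B3LYP-D3(BJ)/def2-SVP, in electronic energy in the gas phase, raises the barrier, counted from the separated molecules, by 10.4 kcal/mol. Next, going from B3LYP-D3(BJ)/def2-SVP to B3LYP-D3(BJ)/6-31G(d)//B3LYP-D3(BJ)/def2-SVP, in electronic energy in the gas phase, moves the barrier, counted from the separated molecules, by 0.4 kcal/mol, which counts as about the same. With a change of functional alone, going from B3LYP-D3(BJ)/def2-SVP to PBE0-D3(BJ)/def2-SVP//B3LYP-D3(BJ)/def2-SVP, in electronic energy in the gas phase, lowers the barrier, counted from the separated molecules, by 2.9 kcal/mol. A second change of functional alone is the next case: going from B3LYP-D3(BJ)/def2-SVP to ωB97X-D/def2-SVP//B3LYP-D3(BJ)/def2-SVP, in electronic energy in the gas phase, raises the barrier, counted from the separated molecules, by 3.5 kcal/mol. With a change of basis set on top of that, going from B3LYP-D3(BJ)/def2-SVP to ωB97X-D/def2-TZVP//B3LYP-D3(BJ)/def2-SVP, in electronic energy in the gas phase, raises the barrier, counted from the separated molecules, by 7.5 kcal/mol.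

For the barriers themselves, with the geometry's own level at the head and the others in the same order, the barrier in electronic energy above the separated molecules in the gas phase, always with the saddle point and the minima on both sides as optimised at B3LYP-D3(BJ)/def2-SVP, comes to 14.0 kcal/mol at B3LYP-D3(BJ)/def2-SVP, 24.4 kcal/mol at B3LYP/6-31G(d), 13.6 kcal/mol at B3LYP-D3(BJ)/6-31G(d), 11.1 kcal/mol at PBE0-D3(BJ)/def2-SVP, 17.5 kcal/mol at ωB97X-D/def2-SVP and 21.5 kcal/mol at ωB97X-D/def2-TZVP.

Now the two ends of the step, taken in the same order of levels. The calculation assigns the step a reaction energy of -35.4 kcal/mol in electronic energy between the separate, relaxed molecules of the two sides at B3LYP-D3(BJ)/def2-SVP in the gas phase. Next stands a reaction energy of -26.7 kcal/mol in electronic energy between the separate, relaxed molecules of the two sides at B3LYP/6-31G(d)//B3LYP-D3(BJ)/def2-SVP in the gas phase. Then comes a reaction energy of -35.4 kcal/mol in electronic energy between the separate, relaxed molecules of the two sides at B3LYP-D3(BJ)/6-31G(d)//B3LYP-D3(BJ)/def2-SVP in the gas phase. The next single point yields a reaction energy of -46.0 kcal/mol in electronic energy between the separate, relaxed molecules of the two sides at PBE0-D3(BJ)/def2-SVP//B3LYP-D3(BJ)/def2-SVP in the gas phase. It is joined by a reaction energy of -41.5 kcal/mol in electronic energy between the separate, relaxed molecules of the two sides at ωB97X-D/def2-SVP//B3LYP-D3(BJ)/def2-SVP in the gas phase. The series closes with a reaction energy of -35.0 kcal/mol in electronic energy between the separate, relaxed molecules of the two sides at ωB97X-D/def2-TZVP//B3LYP-D3(BJ)/def2-SVP in the gas phase.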